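Which bonds have to be made and broken on the way through `FC(F)(F)c1cccc([C@H:2]2[CH:7]=[CH:6][CH:5]=[CH:9]2)c1>>FC(F)(F)c1cccc([C:2]2=[CH:7][CH:6]=[CH:5][CH2:9]2)c1`?

As drawn, from left to right, this step is a [1,5]-sigmatropic hydrogen shift.

The bond that breaks is H2-C2, and the bond that forms is H2-C9. H2 is the one atom that changes partner, and it passes between two carbons that are neighbours in the same ring. Every other atom keeps the neighbours it has in the reactant.

What is the reactant? It is a five-membered carbon ring, made up of C2, C7, C6, C5 and C9, joined to a benzene ring at C2. The benzene ring carries a trifluoromethyl group, and that group stands meta to the five-membered ring. Within the five-membered ring, C7-C6 and C5-C9 are the two double bonds, with a single link between C6 and C5.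

What sits at the reacting atoms? C2 is the one saturated carbon of the five-membered ring: it bears H2, the benzene ring and its ring neighbours C7 and C9. C9 is a doubly bonded ring carbon with one hydrogen of its own beside its links to C2 and C5.

What happens to the double bonds as H2 changes carbon? C2-C7 rises to a double bond and C6-C5 rises to a double bond. C7-C6 drops to a single bond and C5-C9 drops to a single bond.

What is new in the product? C9 is now a methylene carbon carrying the former H2 and its own hydrogen. C2 bears the benzene ring and a double bond to C7, and it holds no hydrogen.

Gas phase, electronic energies, barriers from the reactant at its lowest located minimum; the geometries come from B3LYP-D3(BJ)/def2-SVP.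

This step's barrier reads 22.4 kcal/mol at B3LYP/def2-SVP and 23.3 kcal/mol at B3LYP-D3(BJ)/def2-SVP, a move by +0.9 kcal/mol.

For that change the class's median is -1.2 kcal/mol over 502 steps computed alike; eight of ten lie between -2.9 kcal/mol and +0.6 kcal/mol; this step lies over the upper end of that span.

A next step of this class computed alike: its barrier at B3LYP/def2-SVP plus the class's median, give or take 1.8 kcal/mol, is what to expect at B3LYP-D3(BJ)/def2-SVP: it held in eight of ten or more of these steps.

For this step the sum is 21.2 kcal/mol and the barrier at B3LYP-D3(BJ)/def2-SVP 23.3 kcal/mol: 2.1 kcal/mol apart, outside the allowance.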